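What sits on the reacting atoms? In `[CH2:8]=[C:7]1CC[C:1]1=[CH2:3]` a four-membered ring carries two exocyclic methylene groups on neighbouring ring carbons: C1 bears the methylene end C3, and C7 bears the methylene end C8. In `CC[C:4]#[C:5]C(C)=O` the triple bond C4-C5 has an ethyl group on C4 and an acetyl group on C5. The step as drawn is `C1C[C:1](=[CH2:3])[C:7]1=[CH2:8].CC[C:4]#[C:5]C(C)=O>>CC[C:4]1=[C:5](C(C)=O)[CH2:3][C:1]2=[C:7](CC2)[CH2:8]1`.

Which bonds change? Two bonds form, C8-C4 and C3-C5. C7-C1 rises to a double bond, C8-C7 and C1-C3 drop to single bonds, and C4-C5 drops to a double bond. The product has a six-membered ring fused to the four-membered ring.

The step drawn here, read from left to right, is a Diels-Alder reaction with an alkyne as the dienophile.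

Turning an acyl group about its bond to the alkyne carbon can give more than one saddle point, and only one of them is given here, so its barrier is not shown to be the lowest; in a check of twelve reactions of ester and ketone alkynes (b3lyp-d3bj with def2-svp, three starts each, one group turned) two or three were found, the next about as high as the lowest on ten.

What barrier should the structures lead one to? The forecaster reasoned that the ring would hold the diene s-cis, so that no conformational cost should be paid. It reasoned that the carbonyl should lower the energy of the empty orbital of the alkyne. The forecaster argued that this alkyne should still react less readily than the matching alkene because the alkyne must bend. It concluded that the locked diene should counterbalance that cost.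

And what energy should the step release? The forecaster reasoned that two pi bonds should give way to two sigma bonds. It expected the new ring to gain a tetrasubstituted double bond conjugated with the ketone. The forecaster thought that a triple bond should be a poor reservoir of stability, and that alkyne additions should release more energy than alkene additions.

How high is the barrier itself? Unless something else is named, barriers are counted from the separated molecules and given in electronic energy, in the gas phase, at ωB97M-V/def2-TZVP//B3LYP-D3(BJ)/def2-SVP. The calculation gives a 20.6 kcal/mol barrier at ωB97M-V/def2-TZVP//B3LYP-D3(BJ)/def2-SVP in the gas phase, in electronic energy, above the separated molecules. The blind forecast of 21.0 kcal/mol for the barrier in electronic energy above the separated molecules at ωB97M-V/def2-TZVP//B3LYP-D3(BJ)/def2-SVP in the gas phase proved 0.4 kcal/mol too high, which counts as a hit.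

What does that figure become in other kinds of energy? Zero-point energy comes in with a 21.9 kcal/mol barrier at ωB97M-V/def2-TZVP//B3LYP-D3(BJ)/def2-SVP in the gas phase, in electronic energy with zero-point energy, above the separated molecules. The enthalpy of activation is the heat content of the saddle point minus that of the separated molecules, with zero-point and thermal energy included. For this saddle point the enthalpy entry is a 21.3 kcal/mol barrier at ωB97M-V/def2-TZVP//B3LYP-D3(BJ)/def2-SVP in the gas phase, in enthalpy, above the separated molecules. Free energy then brings a 35.5 kcal/mol barrier at ωB97M-V/def2-TZVP//B3LYP-D3(BJ)/def2-SVP in the gas phase, in free energy (harmonic, 1 atm), above the separated molecules. The treatment of low modes yields a 35.6 kcal/mol barrier at ωB97M-V/def2-TZVP//B3LYP-D3(BJ)/def2-SVP in the gas phase, in free energy (low modes after Grimme, 1 atm), above the separated molecules. A change of standard state yields a 33.6 kcal/mol barrier at ωB97M-V/def2-TZVP//B3LYP-D3(BJ)/def2-SVP in the gas phase, in free energy (harmonic, 1 M), above the separated molecules and a 33.7 kcal/mol barrier at ωB97M-V/def2-TZVP//B3LYP-D3(BJ)/def2-SVP in the gas phase, in free energy (low modes after Grimme, 1 M), above the separated molecules.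

What do other levels give on the same geometries? Level after level on the same structures (the saddle point and the minima on both sides, from B3LYP-D3(BJ)/def2-SVP), the barrier in electronic energy above the separated molecules in the gas phase reads 14.3 kcal/mol at B3LYP-D3(BJ)/def2-SVP, 20.1 kcal/mol at M06-2X/def2-TZVP, 14.5 kcal/mol at PBE0-D3(BJ)/def2-TZVP, 19.1 kcal/mol at ωB97X-D/def2-SVP and 20.6 kcal/mol at ωB97M-V/def2-TZVP. Taken one at a time, going from B3LYP-D3(BJ)/def2-SVP to M06-2X/def2-TZVP//B3LYP-D3(BJ)/def2-SVP, in electronic energy in the gas phase, raises the barrier, counted from the separated molecules, by 5.8 kcal/mol. In the same way, going from B3LYP-D3(BJ)/def2-SVP to ωB97X-D/def2-SVP//B3LYP-D3(BJ)/def2-SVP, in electronic energy in the gas phase, raises the barrier, counted from the separated molecules, by 4.8 kcal/mol. The third comparison is this: going from B3LYP-D3(BJ)/def2-SVP to PBE0-D3(BJ)/def2-TZVP//B3LYP-D3(BJ)/def2-SVP, in electronic energy in the gas phase, moves the barrier, counted from the separated molecules, by 0.2 kcal/mol: the two values count as about the same.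

What does a continuum solvent do to the barrier? At B3LYP-D3(BJ)/def2-SVP, in electronic energy, a conductor-like polarizable continuum model of toluene in place of the gas phase moves the barrier, counted from the separated molecules, by 0.3 kcal/mol: the two values count as about the same. With the second model of that solvent, at B3LYP-D3(BJ)/def2-SVP, in electronic energy, the SMD (solvation model based on density) continuum model of toluene in place of the gas phase moves the barrier, counted from the separated molecules, by 0.9 kcal/mol: the two values count as about the same. Turning to the other solvent, at B3LYP-D3(BJ)/def2-SVP, in electronic energy, a conductor-like polarizable continuum model of acetonitrile in place of the gas phase moves the barrier, counted from the separated molecules, by 0.4 kcal/mol: the two values count as about the same. Likewise, at B3LYP-D3(BJ)/def2-SVP, in electronic energy, the SMD (solvation model based on density) continuum model of acetonitrile in place of the gas phase moves the barrier, counted from the separated molecules, by 0.8 kcal/mol: the two values count as about the same.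

Where does the step lead? The path has a reaction energy of -52.3 kcal/mol at B3LYP-D3(BJ)/def2-SVP in the gas phase, in electronic energy, between the minima at the two ends of the path. The step shows a reaction energy of -52.7 kcal/mol at ωB97M-V/def2-TZVP//B3LYP-D3(BJ)/def2-SVP in the gas phase, in electronic energy, between the minima at the two ends of the path. The calculation gives a reaction energy of -58.4 kcal/mol at ωB97M-V/def2-TZVP//B3LYP-D3(BJ)/def2-SVP in the gas phase, in electronic energy, between the separate, relaxed molecules of the two sides. The blind forecast of -46.0 kcal/mol for the reaction energy in electronic energy between the separate, relaxed molecules of the two sides at ωB97M-V/def2-TZVP//B3LYP-D3(BJ)/def2-SVP in the gas phase proved 12.4 kcal/mol too high.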